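Notes on `C[C@@H:4]1[CH:7]=[C:6](c2ccco2)[CH2:2][C:1]1=[O:9]`, reading straight off the drawing. It is a five-membered ring with a ketone in it and a furan ring attached. The ketone carbon is C1, with O9 on it. C1 has two ring neighbours: C2 is a plain methylene, and C4 carries a methyl group and one hydrogen. C4 is joined to C7, C7 is doubly bonded to C6, and C6 carries the furan ring and closes back to C2.

Now the fork. Both paths take carbon monoxide out of this ring. C4-C1 and C2-C1 break, and C1 leaves with O9. C4-C7 rises to a double bond, C6-C2 rises to a double bond, C1-O9 rises to a triple bond, and C7-C6 drops to a single bond. The E-alkene path, `C[C@@H:4]1[CH:7]=[C:6](c2ccco2)[CH2:2][C:1]1=[O:9]>>C/[CH:4]=[CH:7]/[C:6](c1ccco1)=[CH2:2].[C-:1]#[O+:9]`, ends in `[CH2:2]=[C:6](/[CH:7]=[CH:4]/C)c1ccco1`, and the Z-alkene path ends in `[CH2:2]=[C:6](/[CH:7]=[CH:4]\C)c1ccco1`. The list of bonds is the same on both paths, and what tells them apart is the name of the alkene at C4-C7, E or Z.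

The forecaster reasoned that the two paths would differ in the sense of rotation at C4 during the release of its bond to C1. It pictured the methyl group swinging outward into open space on the way to the E-alkene. On the way to the Z-alkene the methyl group would swing inward, which the forecaster mistook for a swing toward the furan ring on C6, though it is really toward the C2 methylene. The forecaster argued that this inward motion would carry a penalty already at the transition state. It thought that the outward motion would carry none, and that an alkyl group's electronic preference for outward rotation would add to this. The forecaster expected that the E-alkene path would have the lower barrier, and it guessed a size for the gap between the two.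

Energies are given in electronic energy at ωB97M-V/def2-TZVP//B3LYP-D3(BJ)/def2-SVP in the gas phase, unless something else is named, and a barrier is counted from the reactant at its lowest located minimum. The blind forecast that the E-alkene path would have the lower barrier holds: the barrier in electronic energy above the reactant at its lowest located minimum at ωB97M-V/def2-TZVP//B3LYP-D3(BJ)/def2-SVP in the gas phase on the E-alkene path, 55.2 kcal/mol, is lower than that on the Z-alkene path, 60.5 kcal/mol. On the size of the difference, the blind forecast of 3.0 kcal/mol for the gap by which the E-alkene path would lie below the other, both barriers taken in electronic energy above the reactant at its lowest located minimum at ωB97M-V/def2-TZVP//B3LYP-D3(BJ)/def2-SVP in the gas phase, came out 2.3 kcal/mol too small. The barrier in electronic energy above the reactant at its lowest located minimum at ωB97M-V/def2-TZVP//B3LYP-D3(BJ)/def2-SVP in the gas phase of the Z-alkene path lies 5.3 kcal/mol above that of the E-alkene path, and the E-alkene path is favoured over the Z-alkene path, of the paths computed.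

Next, the product side of each path against the reactant: the reaction energy in electronic energy between the separate, relaxed molecules of the two sides at ωB97M-V/def2-TZVP//B3LYP-D3(BJ)/def2-SVP in the gas phase on the E-alkene path, 26.7 kcal/mol, and that on the Z-alkene path, 27.4 kcal/mol, are about the same.

What do the two saddle points look like? For the transition states, bond orders are Wiberg bond orders in the IAO basis, at B3LYP-D3(BJ)/def2-SVP. The E-alkene structure comes first in my notes, and it shows C4-C1 at 2.28 Å and C2-C1 at 1.98 Å at the E-alkene transition state, along with a synchronicity of 0.85 at the E-alkene transition state. On average the two breaking bonds stand at 58% of their change in bond order at the E-alkene transition state, and the E-alkene transition state is central. Within this one structure, C4-C1 at the E-alkene transition state, 2.28 Å, is longer than C2-C1, 1.98 Å.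

Then the other path. The Z-alkene structure shows C4-C1 at 2.17 Å and C2-C1 at 2.14 Å at the Z-alkene transition state, along with a synchronicity of 0.97 at the Z-alkene transition state. On average the two breaking bonds stand at 61% of their change in bond order at the Z-alkene transition state, and the Z-alkene transition state is late. For the two bonds to C1 in this structure, C4-C1 and C2-C1 are about equally far along at the Z-alkene transition state.

Now the two structures side by side, one question at a time. Bond by bond across the pair, C4-C1 at the Z-alkene transition state, 2.17 Å, is shorter than that bond at the E-alkene transition state, 2.28 Å, and C2-C1 at the E-alkene transition state, 1.98 Å, is shorter than that bond at the Z-alkene transition state, 2.14 Å. On the balance between the two breaking bonds, the synchronicity at the E-alkene transition state, 0.85, is smaller than that at the Z-alkene transition state, 0.97. On overall progress, the mean share of their change in bond order that the two breaking bonds have made at the E-alkene transition state, 58%, and that at the Z-alkene transition state, 61%, are about the same.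

One more pair of barriers to keep on file: the barrier in electronic energy above the reactant at its lowest located minimum at B3LYP-D3(BJ)/def2-SVP in the gas phase on the Z-alkene path, 57.4 kcal/mol, is higher than that on the E-alkene path, 52.3 kcal/mol.

And the C4-C1 distance at the transition state: how does it go with the barrier in this pair?

In this pair the lower barrier in electronic energy above the reactant at its lowest located minimum at ωB97M-V/def2-TZVP//B3LYP-D3(BJ)/def2-SVP in the gas phase goes with the longer C4-C1 distance at the transition state.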